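In `C[C:6](C)(c1ccncc1)[C:5](=[O:4])[N-:1][Br:3]>>C[C:6](C)(c1ccncc1)[N:1]=[C:5]=[O:4].[Br-:3]`, the bond C6-N1 has to be made, while C6-C5 and N1-Br3 have to be broken. As drawn, from left to right, this step is a Hofmann rearrangement of an N-haloamide anion to an isocyanate and a halide ion. On the left, C6 carries two methyl groups and a pyridine ring, C5 is the carbonyl carbon, and N1 bears the negative charge and the bromine. On the right, bromine stands apart as bromide, C6 is bonded to N1, and C5-N1 rises to a double bond. How high is the saddle point of this step above the reactant? And how far does that figure move when the kind of energy, the level of theory or the medium changes?

The setting, unless another is named: electronic energy, ωB97M-V/def2-TZVP//B3LYP-D3(BJ)/ma-def2-SVP (with p functions on hydrogen), a conductor-like polarizable continuum model of water, with a barrier measured from the reactant at its lowest located minimum; the geometries were optimised in that medium too. Counted that way, the step has a 20.9 kcal/mol barrier at ωB97M-V/def2-TZVP//B3LYP-D3(BJ)/ma-def2-SVP (with p functions on hydrogen) in a conductor-like polarizable continuum model of water, in electronic energy, above the reactant at its lowest located minimum. From the bare electronic energy the account moves on through the other kinds. With the zero-point term included, the step shows a 19.1 kcal/mol barrier at ωB97M-V/def2-TZVP//B3LYP-D3(BJ)/ma-def2-SVP (with p functions on hydrogen) in a conductor-like polarizable continuum model of water, in electronic energy with zero-point energy, above the reactant at its lowest located minimum. Enthalpy is the next kind, and the calculation arrives at a 19.5 kcal/mol barrier at ωB97M-V/def2-TZVP//B3LYP-D3(BJ)/ma-def2-SVP (with p functions on hydrogen) in a conductor-like polarizable continuum model of water, in enthalpy, above the reactant at its lowest located minimum. The free energy of activation is the difference in Gibbs energy between the saddle point and the reactant, the quantity that enters the rate constant in transition state theory. Treated harmonically, the step has a 17.8 kcal/mol barrier at ωB97M-V/def2-TZVP//B3LYP-D3(BJ)/ma-def2-SVP (with p functions on hydrogen) in a conductor-like polarizable continuum model of water, in free energy (harmonic, 1 atm), above the reactant at its lowest located minimum. The low modes after Grimme come next, giving an 18.2 kcal/mol barrier at ωB97M-V/def2-TZVP//B3LYP-D3(BJ)/ma-def2-SVP (with p functions on hydrogen) in a conductor-like polarizable continuum model of water, in free energy (low modes after Grimme, 1 atm), above the reactant at its lowest located minimum. A change of standard state is the last item of this kind. Under it, the low-mode treatment gives an 18.2 kcal/mol barrier at ωB97M-V/def2-TZVP//B3LYP-D3(BJ)/ma-def2-SVP (with p functions on hydrogen) in a conductor-like polarizable continuum model of water, in free energy (low modes after Grimme, 1 M), above the reactant at its lowest located minimum, and the harmonic treatment gives a 17.8 kcal/mol barrier at ωB97M-V/def2-TZVP//B3LYP-D3(BJ)/ma-def2-SVP (with p functions on hydrogen) in a conductor-like polarizable continuum model of water, in free energy (harmonic, 1 M), above the reactant at its lowest located minimum.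

The level of theory is varied next, on fixed structures. One set of structures, the saddle point and the minima on both sides as optimised at B3LYP-D3(BJ)/ma-def2-SVP (with p functions on hydrogen), gives a barrier in electronic energy above the reactant at its lowest located minimum in a conductor-like polarizable continuum model of water of 14.8 kcal/mol at B3LYP-D3(BJ)/ma-def2-SVP (with p functions on hydrogen), 17.5 kcal/mol at PBE0-D3(BJ)/def2-TZVP, 20.2 kcal/mol at ωB97X-D/def2-TZVP and 20.9 kcal/mol at ωB97M-V/def2-TZVP. Last comes the medium. Going from the gas phase to a conductor-like polarizable continuum model of dichloromethane at B3LYP-D3(BJ)/ma-def2-SVP (with p functions on hydrogen), both on the geometries optimised in a conductor-like polarizable continuum model of water, in electronic energy, lowers the barrier, counted from the reactant at its lowest located minimum, by 2.6 kcal/mol. Next, going from the gas phase to a conductor-like polarizable continuum model of acetonitrile at B3LYP-D3(BJ)/ma-def2-SVP (with p functions on hydrogen), both on the geometries optimised in a conductor-like polarizable continuum model of water, in electronic energy, lowers the barrier, counted from the reactant at its lowest located minimum, by 3.1 kcal/mol. Finally, going from the gas phase to a conductor-like polarizable continuum model of water at B3LYP-D3(BJ)/ma-def2-SVP (with p functions on hydrogen), both on the geometries optimised in a conductor-like polarizable continuum model of water, in electronic energy, lowers the barrier, counted from the reactant at its lowest located minimum, by 3.3 kcal/mol.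

Where does the step lead? The path has a reaction energy of -45.9 kcal/mol at B3LYP-D3(BJ)/ma-def2-SVP (with p functions on hydrogen) in a conductor-like polarizable continuum model of water, in electronic energy, between the minima at the two ends of the path. The step has a reaction energy of -43.3 kcal/mol at ωB97M-V/def2-TZVP//B3LYP-D3(BJ)/ma-def2-SVP (with p functions on hydrogen) in a conductor-like polarizable continuum model of water, in electronic energy, between the minima at the two ends of the path.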